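Start with what sits on the reacting atoms. In `CC(C)/[CH:8]=[S+:5]/[O-:2]`, C8 carries one hydrogen and an isopropyl group and is double-bonded to S5, which bears the positive charge and is bonded to O2, the atom with the negative charge. In `[CH2:6]=[CH:3]C=O`, acrolein, C6 is a bare methylene end, and C3 beside it carries one hydrogen and the formyl group. The reaction as drawn is `CC(C)/[CH:8]=[S+:5]/[O-:2].O=C[CH:3]=[CH2:6]>>CC(C)[C@H:8]1[S:5][O:2][C@H:3](C=O)[CH2:6]1`. The step drawn here, read from left to right, is a 1,3-dipolar cycloaddition of a sulfine (a thiocarbonyl oxide) to an alkene. This sulfine has two forms, and this step starts from the one with the larger group on carbon across from the oxygen; its barrier and reaction energy count from that form alone. Two bonds form: C8-C6 joins the sulfine carbon to the methylene end, and O2-C3 joins the sulfine oxygen to the carbon with the formyl group. C8-S5 drops to a single bond, and so does C6-C3. The product has a new five-membered ring of C8, S5, O2, C3 and C6 and carries no formal charges; C8 now bears the isopropyl group and C3 the formyl group, each at a new stereocentre. The saddle point is the exo, s-cis one, with formyl as the reference group, and there the reacting atoms form a ring of five atoms. In this class two molecules meet at the saddle point; level, geometries and harmonic frequencies: B3LYP-D3(BJ)/def2-SVP, gas phase; both barriers count from the separated molecules. A barrier with zero-point energy is the electronic barrier plus the change in the energy that vibrations retain at absolute zero. In electronic energy the barrier is 4.6 kcal/mol, with zero-point energy 6.4 kcal/mol: this step's correction comes to +1.8 kcal/mol. Counted over 491 of the class's steps, the correction has a median of +1.5 kcal/mol; the middle four fifths reach from +1.3 kcal/mol to +1.8 kcal/mol; the step told here lies at the upper end of that range. Adding 1.5 kcal/mol to the electronic barrier of each of these steps gave the one with zero-point energy to within 0.3 kcal/mol in at least four cases in five: the margin to keep. The rule's answer for this step is 6.1 kcal/mol, the calculated barrier 6.4 kcal/mol; they part by 0.3 kcal/mol: inside the margin. The def2-SVP basis is too small for the bonds of oxidised sulfur. This step's electronic barrier is better taken from ωB97M-V/def2-TZVP, which on the same geometries gives 16.9 kcal/mol.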